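Student: In this reaction as drawn, `Br[c:4]1[cH:9][cH:3]o[cH:6]1.C[N:7]=[O:8]>>C[N:7]1[C@@H:6]2O[C@@H:3]([CH:9]=[C:4]2Br)[O:8]1`, which has come furthest at the transition state, the new bond from the nitroso nitrogen to the furan carbon beside the bromine-bearing carbon, or the new bond from the nitroso oxygen to the furan carbon on the other side of the ring oxygen?

Tutor: The drawing shows a bromofuran, `Br[c:4]1[cH:9][cH:3]o[cH:6]1`, and nitrosomethane, `C[N:7]=[O:8]`, joined into one bicyclic product, `C[N:7]1[C@@H:6]2O[C@@H:3]([CH:9]=[C:4]2Br)[O:8]1`, with an oxygen bridge. Two bonds form, C6-N7 and C3-O8, and none breaks. In the calculation, the reactant end of the path is one complex in which the two partners lie side by side.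

In the order reactant end of the path, transition state, product end, the bonds that change have these Wiberg orders (IAO basis, at B3LYP-D3(BJ)/def2-SVP): C6-N7 0.01, 0.69, 0.97; C3-O8 0.01, 0.30, 0.92; C4-C9 1.24, 1.57, 1.85; C6-C4 1.59, 1.12, 0.96; C9-C3 1.63, 1.27, 0.96; N7-O8 1.92, 1.35, 0.94.

C6-N7 joins the methyl-bearing nitrogen to the ring carbon that lies between the furan oxygen and the brominated carbon, while C3-O8 joins the nitroso oxygen to the ring carbon on the far side of the furan oxygen; at the transition state C6-N7, which forms, has gone through 71% of its change in bond order, the most among the bonds that form or break, and C3-O8, which forms, through 32%, the least.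

The IAO charges on the labelled atoms, at B3LYP-D3(BJ)/def2-SVP, in e, again at the reactant end of the path, the transition state and the product end: C6 0.01, 0.12, 0.16; C4 -0.12, -0.10, -0.08; C9 -0.19, -0.14, -0.18; C3 0.02, 0.07, 0.26; N7 0.08, 0.03, -0.10; O8 -0.23, -0.40, -0.34.

O8 is the terminal oxygen of the nitroso group, drawn with a double bond to nitrogen in the reactant and with two single bonds in the product, and among the labelled atoms O8 has become more negative by 0.17 e on the way to the transition state, more than any other. C6 is the furan carbon with the ring oxygen on one side and the carbon that bears bromine on the other, and on the way to the transition state C6 has become more positive by 0.11 e: the largest such shift among the labelled atoms. Of the whole shift in charge on the labelled atoms about half lies before the transition state. Reactant end of the path, transition state, product end: in that order, the sum of the Wiberg orders of the changing bonds that end at one atom: O8 (C3-O8 and N7-O8): 1.93, 1.65, 1.86, the transition state's the lowest of the three; C6 (C6-N7 and C6-C4): 1.60, 1.81, 1.93, the transition state's neither the lowest nor the highest of the three by as much as 0.10.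

For the exo transition state, in which the reacting atoms form a ring of six, the computed energy is a barrier of 22.4 kcal/mol in electronic energy above the separated molecules at ωB97M-V/def2-TZVP//B3LYP-D3(BJ)/def2-SVP in the gas phase.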